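The bonds to be made and the bonds that lose order are named by the atom labels of the reaction `C=C[C:2]#[N+:8][O-:6].CCS(=O)(=O)[C:5]#[N:4]>>C=C[c:2]1[n:8][o:6][c:5](S(=O)(=O)CC)[n:4]1`. The step drawn here, read from left to right, is a 1,3-dipolar cycloaddition of a nitrile oxide to a nitrile. One reactant is a nitrile oxide with a chain of three atoms, C2, N8 and O6. C2 carries a vinyl group and is joined to N8 by a triple bond. N8 bears a formal positive charge, and O6, bound to N8 by a single bond, bears a formal negative charge. The other reactant is a sulfonyl cyanide. Its cyano group consists of C5 and N4, joined by a triple bond, and C5 is attached to the sulfur atom of an ethylsulfonyl group. That sulfur also carries two oxygen atoms and an ethyl group. The product holds every atom of both reactants. Two bonds form, both between the two molecules: C2-N4 joins the carbon end of the nitrile oxide to the nitrogen of the cyano group, and O6-C5 joins its oxygen end to the cyano carbon. In the Kekulé form of the product, C2-N8 drops to a double bond, and N4-C5 drops to a double bond. N8-O6 is drawn as a single bond on both sides. At the saddle point, the reacting atoms C2, N8, O6, C5 and N4 form a ring of five atoms. New in the product is a five-membered ring, closed by C2-N4 and O6-C5. In it C2 bears the vinyl group, C5 bears the ethylsulfonyl group, and N8 and O6 are neutral as drawn. Geometries from B3LYP-D3(BJ)/def2-SVP; on them electronic energies in the gas phase, barriers from the separated molecules. 9.5 kcal/mol at B3LYP/def2-SVP, 3.6 kcal/mol at B3LYP-D3(BJ)/def2-SVP: this step's barrier moves by -5.9 kcal/mol between the two. Among the 56 steps of its class computed alike the median move is -4.9 kcal/mol; between -5.7 kcal/mol and -4.2 kcal/mol lie eight of ten: this step lies under the lower end of that span. The barrier at B3LYP/def2-SVP with the class's median added came within 0.8 kcal/mol of the barrier at B3LYP-D3(BJ)/def2-SVP in eight of ten or more of these steps: allow for as much on a next step of the class. For this step the sum is 4.6 kcal/mol and the barrier at B3LYP-D3(BJ)/def2-SVP 3.6 kcal/mol: 1.0 kcal/mol apart, outside the allowance; with nothing added the two barriers lie 5.9 kcal/mol apart; this step is itself among the 56 steps counted.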